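How far along its path does the saddle point of this step lie, and does this step go with the others of its class?

Let us read the groups off the structures, here drawn as one reaction: `O=[C:7]1[CH2:5][C@@H:1](c2cccc(Cl)c2)[O:3]1>>O=[C:7]=[CH2:5].Clc1cccc([CH:1]=[O:3])c1`. On the left stands the one reactant, a beta-lactone, a ring of four atoms with three carbons and one oxygen. Take the ring atoms in turn. C1 bears a hydrogen and a chlorophenyl group, with the chlorine meta to the arene carbon that is bonded to C1. As drawn, C1 is also a stereocentre, and its ring neighbours are O3 and C5. C5 is a methylene carbon: it carries two hydrogens and sits between C1 and C7. C7 bears the carbonyl oxygen and is joined to C5 and O3. O3 links C7 and C1 as the ring oxygen of the ester. The chlorophenyl group stands on C1 alone, and it is the one substituent on the ring besides the carbonyl oxygen.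

As drawn, from left to right, this step is a [2+2] cycloreversion of a beta-lactone to a ketene and a carbonyl compound.

Now trace the bonds between the labelled atoms. The C5-C1 bond breaks, and the O3-C7 bond breaks. These two bonds lie opposite each other in the ring, so the ring opens into two molecules. The other two ring bonds stay in place: C5-C7 rises to a double bond, and C1-O3 rises to a double bond. C5 and C7, with the carbonyl oxygen still on C7, leave as the ketene `[CH2:5]=[C:7]=O`. C1 and O3, with the hydrogen and the chlorophenyl group still on C1, leave as the aldehyde `[O:3]=[CH:1]c1cccc(Cl)c1`, meta-chlorobenzaldehyde, in which C1 is a stereocentre no more. The question of the saddle point concerns the two breaking bonds, C5-C1 and O3-C7, and how far they have come on the way from the lactone to the two products.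

Counted from the minimum at the reactant end of the path, the energies are electronic, at B3LYP-D3(BJ)/def2-SVP in the gas phase; how far a bond has come is measured by the share made of its change in Wiberg bond order from end to end of the path. The step has a barrier of 46.3 kcal/mol and a reaction energy of +20.7 kcal/mol. At the saddle point C5-C1 measures 2.41 Å (bond order 0.32) and O3-C7 measures 1.61 Å (bond order 0.61). At the saddle point the two breaking bonds have come 55% of their way on the mean; its class, 143 steps computed alike, has a median of 62%, with eight of ten from 55% to 68%: this step lies at the lower edge of that span, within a point of its end. These steps split at their median reaction energy, +25.4 kcal/mol: the less uphill half has its saddle points at a median of 57%, the other half at 65%: in this class the bonds have come less far at the saddle points of the less uphill steps; this step is of the less uphill half. Three classes, computed alike and ordered by their median reaction energies, each with that median and, behind it, the median of how far the bonds have come at its saddle points: a 1,3-dipolar cycloaddition of an azomethine imine to an alkene, 120 steps: -37.5 kcal/mol, 31%; a Claisen-type [3,3]-sigmatropic rearrangement of an allyl vinyl or allyl aryl ether, sulfide or amine, 2,117 steps: -16.3 kcal/mol, 44%; this step's class, 143 steps: +25.4 kcal/mol, 62%. Eight of ten or more of the steps of this step's class keep within 7 points of its median; allow for as much on a next step of the class; less far the less uphill that next step is. For steps of this kind the more reliable ωB97M-V/def2-TZVP puts the barrier about 5 kcal/mol higher than B3LYP-D3(BJ)/def2-SVP does, which would make it about 51 kcal/mol for this step.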